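Notes to self on `[H]/N=[C:2](/[C:3](C)=O)[NH:6][C:5](N)=O>>C[C:3](=O)[C:5](N)=O.N=[C:2]=[NH:6]`. Read the reactant `[H]/N=[C:2](/[C:3](C)=O)[NH:6][C:5](N)=O` as drawn. C2 is an imine carbon, double-bonded to an outside nitrogen that carries a hydrogen. C2 also holds the acetyl carbon C3, which carries a methyl group and a carbonyl oxygen. The third neighbour of C2 is N6, which bears one hydrogen. N6 is bonded to C5, a carbonyl carbon that also carries an amino group.

Compare with the products `C[C:3](=O)[C:5](N)=O` and `N=[C:2]=[NH:6]`. C5-C3 forms. C2-C3 breaks and N6-C5 breaks. N6-C2 rises to a double bond. The reacting atoms C2, C3, C5 and N6 make a ring of four atoms at the transition state.

What would one expect from the structures alone? The forecaster reasoned that a ring of four centres should give poor orbital alignment for a shifting sigma bond between planar carbons. It reasoned that the new bond would join two carbonyl carbons and should gain little from its surroundings. The forecaster thought that the reactant would give up a delocalised array around N6, and that the released cumulene should offer little in return. On these points the forecaster expected a barrier above ordinary pericyclic values. For geometry, the forecaster argued that C2-C3 should be stretched a good deal so that C3 could reach C5. It reasoned that N6-C5 would open in an addition-elimination manner and should be less advanced than C2-C3.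

The saddle point and the energies are the RGD1 data set's: electronic energies at B3LYP-D3/TZVP in the gas phase, each side as the set optimised it, each molecule on its own. The set assigned the saddle point to this reaction with a trained classifier and reports no path followed from it at a DFT level. Bond orders (Wiberg, IAO basis) and IAO charges are ours, at B3LYP-D3(BJ)/def2-SVP on the set's geometries.

The optimised saddle point has C5-C3 at 1.98 Å and C2-C3 at 2.17 Å and N6-C5 at 1.65 Å at the transition state. For the breaking carbon-carbon bond: the forecast of 2.05 Å for C2-C3 came out 0.12 Å too short, which counts as a hit. The forecast of 1.75 Å for N6-C5 came out 0.10 Å too long, which counts as a hit.

How far has each bond come? In shares of bond-order change, C2-C3 stands at 75% of its change in bond order, and N6-C5 stands at 43% of its change in bond order. The forming bond is next: C5-C3 stands at 47% of its change in bond order. Setting the two breaking bonds side by side, the blind forecast that C2-C3 would be further along than N6-C5 at the transition state holds: at the transition state, C2-C3 is further along than N6-C5. Over the whole ring, the transition state is central, with a synchronicity of 0.82 at the transition state.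

How high is it? The calculation gives a barrier of 98.0 kcal/mol above the reactant. As for the height, the blind forecast of 42.0 kcal/mol for the barrier came out 56.0 kcal/mol too low. Comparing the two sides yields a reaction energy that comes to 25.3 kcal/mol. The way back has a reverse barrier above the separate products that comes to 72.7 kcal/mol.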